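How close can somebody come to the barrier and the transition state of this step with nothing but the structures to go on?

Let us begin with what the forecaster could see, and what stayed hidden from it. It had the structures and the bonds that change, and it had no number from the calculation. The step as drawn is `COc1ccc([C:2]([O:7][CH2:3][CH:8]=[CH2:6])=[CH2:1])cc1>>COc1ccc([C:2](=[O:7])[CH2:1][CH2:6][CH:8]=[CH2:3])cc1`. Read the left side slowly. C2 carries the para-methoxyphenyl ring, a double bond to C1 and a single bond to the ether oxygen O7. From O7 the chain runs on to C3 and C8, and C8 is joined by a double bond to C6, which ends the chain. On the right side, C1 and C6 are joined and O7 has parted from C3. So C1-C6 forms and O7-C3 breaks. C2-O7 rises to a double bond, and C1-C2 drops to a single bond. At the other end of the chain, C3-C8 rises to a double bond and C8-C6 drops to a single bond. The atoms C1, C2, O7, C3, C8 and C6 make up the ring of six in which all this happens. At the transition state these six atoms lie roughly as in the boat form of cyclohexane, not as in its chair form.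

The step drawn here, read from left to right, is a Claisen-type [3,3]-sigmatropic rearrangement of an allyl vinyl or allyl aryl ether, sulfide or amine.

Here is how the forecaster thought. The forecaster reasoned that a boat should cost more than a chair. It argued that the boat would suffer from eclipsing and from flagpole interactions between the middle atoms of the two allyl-like fragments. The forecaster judged what a chair barrier should be for a simple aryl-substituted ether of this kind. It reasoned that a surcharge for the boat on top of that would give the barrier. For the forming bond, the forecaster expected a long and slack contact that should be a bit longer in the boat than in the chair. The forecaster pictured the breaking bond stretched well past a normal single bond. The forecaster argued that a strong carbonyl double bond would replace a weaker carbon-carbon double bond. It reasoned that such a strongly exothermic step should have no late transition state. The forecaster judged that the two bonds would stand at about equal stages of their change, and it concluded that the transition state would be central.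

Now we can turn to the calculation, and its energies need a convention. Unless something else is named, an energy here is an electronic energy at ωB97M-V/def2-TZVP on geometries from B3LYP-D3(BJ)/def2-SVP in the gas phase and a barrier is counted from the reactant at its lowest located minimum.

Take the height of the climb first. In the calculation, the step has a barrier that comes to 33.7 kcal/mol above the reactant at its lowest located minimum, in electronic energy at ωB97M-V/def2-TZVP//B3LYP-D3(BJ)/def2-SVP in the gas phase. The blind forecast of 33.0 kcal/mol for the barrier in electronic energy above the reactant at its lowest located minimum at ωB97M-V/def2-TZVP//B3LYP-D3(BJ)/def2-SVP in the gas phase was 0.7 kcal/mol too low, which counts as a hit. The balance of the whole step is a -22.4 kcal/mol reaction energy between the reactant and the product, each at its lowest located minimum, in electronic energy at ωB97M-V/def2-TZVP//B3LYP-D3(BJ)/def2-SVP in the gas phase.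

Next come the lengths of the two bonds that form and break. Start with the bond being made, which has to reach a C1-C6 distance of 1.54 Å at the product end of the path and stands at a C1-C6 distance of 2.40 Å at the transition state. The forecast of 2.30 Å for C1-C6 was 0.10 Å too short, which counts as a hit. The other bond starts from an O7-C3 distance of 1.42 Å at the reactant end of the path and stands at an O7-C3 distance of 1.92 Å at the transition state. The forecast of 1.95 Å for O7-C3 was 0.03 Å too long, which counts as a hit.

That leaves the question of how far each bond has come, and for this we need a measure. Here, charges are IAO charges and bond orders are Wiberg bond orders in the IAO basis, at B3LYP-D3(BJ)/def2-SVP. The bond being made shows a bond order of 0.30 for C1-C6 at the transition state, and the other bond shows a bond order of 0.44 for O7-C3. The two bonds on their way to double bonds have a bond order of 1.33 for C2-O7 and a bond order of 1.38 for C3-C8. The two bonds on their way to single bonds have a bond order of 1.47 for C1-C2 and a bond order of 1.55 for C8-C6. Beside these orders stand the charges of the ether oxygen, O7 with a charge of -0.34 e at the reactant end of the path and O7 with a charge of -0.44 e at the transition state. The carbon at the other end of that bond shows C3 with a charge of -0.04 e at the reactant end of the path and C3 with a charge of -0.12 e at the transition state. Along the path the bonds change in one stage. C1-C6 has covered 30% of the way to its product bond order at the transition state, and O7-C3 has covered 54% of the way to its product bond order. The forecaster had expected about equal stages, but by this measure O7-C3 is further along than C1-C6. On average the two forming and breaking bonds stand at 42% of their change in bond order. The blind forecast that the transition state would be central holds: the transition state is central.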